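`c1c2c(c(c[nH]2)C2C(NC(C=2c2cc(ccc2C(F)(F)F)N2C[C@@H](N(C(=O)[CH:4]=[CH2:5])C)CC2)=O)=O)ccc1.[C:6](C)(C)C`

Two bonds concern me: C5-C6 and C5-C4. Here is the step as drawn: `c1c2c(c(c[nH]2)C2C(NC(C=2c2cc(ccc2C(F)(F)F)N2C[C@@H](N(C(=O)[CH:4]=[CH2:5])C)CC2)=O)=O)ccc1.[C:6](C)(C)C>>c1(C2C(NC(C=2c2c[nH]c3c2cccc3)=O)=O)c(ccc(N2C[C@@H](N(C)C(=O)[CH:4][CH2:5][C:6](C)(C)C)CC2)c1)C(F)(F)F`. C5-C6 forms. C5-C4 becomes a single bond. The drawing shows an attack of a carbon radical at the methylene end of an alkene that bears a carbonyl group.

Now the neighbours. In the substrate, C5 carries two hydrogens. C4 carries one hydrogen and the carbonyl carbon. That carbonyl carbon is bonded to an amide nitrogen, and the nitrogen holds a methyl group and a ring carbon. In the tert-butyl radical, C6 carries three methyl groups and the unpaired electron. In the product, C6 has four carbon neighbours. C4 now carries the unpaired electron.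

Two questions are open. How close are C5 and C6 at the transition state? How much has C5-C4 stretched there? I need a yardstick for the alkene bond, and I take the reactant: it has C5-C4 of length 1.33 Å in the path's first minimum. Now the saddle point. The transition state has C5-C6 measuring 2.31 Å at the transition state, with C5-C4 at 1.36 Å at the saddle. I set the product beside these two: it shows C5-C6 of length 1.55 Å at the path's product end, with C5-C4 of length 1.48 Å at the product end of the path.

The geometry is done, so I turn to the energies. For these, numbers mean gas-phase free energy (1 atm, 298 K, low modes after Grimme), measured from the complex of both partners. The neural network potential OrbMol v2 produced the energies and geometries. How high is the climb? The computation finds a barrier of 4.1 kcal/mol. And where does the step finish? I write down a reaction energy of -21.3 kcal/mol from the first minimum to the last. Only one starting conformer and arrangement of the partners was followed. The potential imitates ωB97M-V in def2-TZVPD.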